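Let us start with what you can read straight off the drawings. One ketene, `CCC(C)=[C:9]=[O:3]`, carries an ethyl and a methyl group on its terminal carbon. That terminal carbon is double-bonded to the central carbon C9, and C9 is double-bonded to the oxygen O3. The other ketene, `CO[C:8](C)=[C:4]=O`, carries a methoxy and a methyl group on its terminal carbon C8. C8 is double-bonded to the central carbon C4, and C4 holds the second oxygen.

Written out in full, the step runs `CCC(C)=[C:9]=[O:3].CO[C:8](C)=[C:4]=O>>CC/C(C)=[C:9]1\[O:3][C:4](=O)[C@@:8]1(C)OC`.

The step drawn here, read from left to right, is a [2+2] cycloaddition of two ketenes to a 4-alkylidene beta-lactone (the diketene type).

What do you see in the drawn product? It holds a four-membered ring. C8 still bears its methyl and methoxy groups, and it is now bonded to both C4 and C9. C4 is a carbonyl carbon bonded to O3. C9 stays double-bonded to the carbon with the ethyl and methyl groups.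

So which bonds have to change? Two bonds form, C8-C9 and C4-O3. C8-C4 drops to a single bond, and C9-O3 drops to a single bond.

What would one expect from the structures alone? The forecaster mistakenly reasoned that the methoxy group should push electron density toward C8 and so make it a good nucleophile; in fact that group pushes π density toward the far carbon, C4, and C8 is nucleophilic through the ketene's own polarity. The central carbon C9 of the other ketene would be the electrophilic site. The forecaster expected C8-C9 to form first. The forecaster thought that O3 would be a reasonable nucleophile only after that bond was partly made. O3 would then swing in and close onto C4. The forecaster reasoned that the second bond would form largely past the saddle point. The forecaster concluded that the path would run in two stages through a single transition state. The forecaster judged that this transition state would be central. The forecaster reasoned that the methoxy group should lower the barrier, while the ethyl and methyl groups on the other ketene should raise it.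

Now we turn to the calculation, and you need its terms before we walk along the path. Energies are given in electronic energy at B3LYP-D3(BJ)/def2-SVP in the gas phase, unless something else is named, and a barrier is counted from the complex of the two partners. Also, by bond order is meant the Wiberg bond order in the IAO basis, by charge the IAO charge.

Pick a point on the way up, and look at the distance between C8 and C9 and the distance between C4 and O3. 25% into the stretch of the path in which the bonds change, the electronic energy at B3LYP-D3(BJ)/def2-SVP in the gas phase stands at 19.9 kcal/mol above the complex of the two partners; C8-C9 is 2.17 Å long (bond order 0.26), C4-O3 is 2.30 Å long (0.12).

Where does the transition state lie? The transition state comes at 29% of the stretch of the path in which the bonds change. The blind forecast that the transition state would be central does not hold: judged by how far the bond changes have come, the transition state is early. Which of the two new bonds stands further along at that point? At the transition state, C8-C9 is further along than C4-O3.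

How high is this saddle point? The calculation gives a barrier of 20.1 kcal/mol in electronic energy above the complex of the two partners at B3LYP-D3(BJ)/def2-SVP in the gas phase. Beside it stands a barrier of 21.1 kcal/mol in electronic energy above the complex of the two partners at ωB97M-V/def2-TZVP//B3LYP-D3(BJ)/def2-SVP in the gas phase. On the height, the blind forecast of 22.0 kcal/mol for the barrier in electronic energy above the complex of the two partners at B3LYP-D3(BJ)/def2-SVP in the gas phase lies 1.9 kcal/mol over the calculated value and counts as a hit.

Do the two new bonds change together, or one after the other? To answer that, follow each one separately along the path. C8-C9 reaches half of its change at 40% of the stretch of the path in which the bonds change. C4-O3 reaches half of its change at 57% of that stretch. Turning to the sequence, the blind forecast that C8-C9 would change before C4-O3 along the path holds: along the path C4-O3 lags behind C8-C9.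

And what is the overall shape of the path? The forecast that the path would run in two stages does not hold: the path has a single stage.

Now look at the same two distances again, this time on the far side of the saddle. 99% into the stretch of the path in which the bonds change, the electronic energy at B3LYP-D3(BJ)/def2-SVP in the gas phase stands at 24.0 kcal/mol below the complex of the two partners; C8-C9 is 1.55 Å long (bond order 0.91), C4-O3 is 1.41 Å long (0.94). At 99% of that stretch the path is not yet at its end: the energy there lies 12.1 kcal/mol above the minimum at the product end of the path. The whole step has a reaction energy in electronic energy between the minima at the two ends of the path at B3LYP-D3(BJ)/def2-SVP in the gas phase that comes to -36.1 kcal/mol.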